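Two bonds have to break in `COc1ccc([C:7]2=[C:1](C#N)[C@@H:9]3O[C@H:6]2[CH:4]=[CH:5]3)cc1>>COc1ccc(-[c:7]2[c:1](C#N)[cH:9]o[cH:6]2)cc1.[CH:5]#[CH:4]`, C9-C5 and C6-C4, and the drawing marks none that has to be made between atoms previously apart. In the reactant, C9 and C6 are the bridgeheads of a bicycle. Three bridges link them: the oxygen atom, the pair C1 and C7, and the pair C5 and C4. C1 carries the cyano group and C7 the methoxyphenyl group. Once C9-C5 and C6-C4 are gone, the five-membered ring of oxygen, C9, C1, C7 and C6 remains as `COc1ccc(-c2cocc2C#N)cc1`, with both groups still in place, and C4 and C5 leave as `C#C`.

As drawn, from left to right, this step is a retro-Diels-Alder loss of an alkyne from a 7-oxanorbornadiene to a furan.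

The saddle point of this step and the minima on both sides were optimised at B3LYP-D3(BJ)/def2-SVP in gas phase, and each further level is a single point on those geometries. What does each further level do to the barrier? How high is the barrier at each one? And what reaction energy goes with each?

For the energies, the level is B3LYP-D3(BJ)/def2-SVP in the gas phase and the energies are given in electronic energy, unless something else is named; a barrier is counted from the reactant at its lowest located minimum.

Start with B3LYP/def2-SVP. Set against B3LYP-D3(BJ)/def2-SVP, B3LYP/def2-SVP//B3LYP-D3(BJ)/def2-SVP moves the barrier, counted from the reactant at its lowest located minimum, by 0.4 kcal/mol, which counts as about the same, both in electronic energy in the gas phase. A second functional on the same basis set comes next. Set against B3LYP-D3(BJ)/def2-SVP, PBE0-D3(BJ)/def2-SVP//B3LYP-D3(BJ)/def2-SVP raises the barrier, counted from the reactant at its lowest located minimum, by 5.7 kcal/mol, both in electronic energy in the gas phase. Then the functional stays and the basis set changes. Set against B3LYP-D3(BJ)/def2-SVP, PBE0-D3(BJ)/def2-TZVP//B3LYP-D3(BJ)/def2-SVP raises the barrier, counted from the reactant at its lowest located minimum, by 4.6 kcal/mol, both in electronic energy in the gas phase. A third functional on that basis set closes the series. Set against B3LYP-D3(BJ)/def2-SVP, ωB97M-V/def2-TZVP//B3LYP-D3(BJ)/def2-SVP raises the barrier, counted from the reactant at its lowest located minimum, by 3.6 kcal/mol, both in electronic energy in the gas phase.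

Now the barriers themselves, in the same order of levels, opening with the level of the geometry: with the saddle point and the minima on both sides kept as optimised at B3LYP-D3(BJ)/def2-SVP, the barrier in electronic energy above the reactant at its lowest located minimum in the gas phase comes to 40.4 kcal/mol at B3LYP-D3(BJ)/def2-SVP, 40.8 kcal/mol at B3LYP/def2-SVP, 46.2 kcal/mol at PBE0-D3(BJ)/def2-SVP, 45.0 kcal/mol at PBE0-D3(BJ)/def2-TZVP and 44.0 kcal/mol at ωB97M-V/def2-TZVP.

The two sides of the step remain, each taken as separate, relaxed molecules. The calculation assigns the step a 20.6 kcal/mol reaction energy in electronic energy between the separate, relaxed molecules of the two sides at B3LYP-D3(BJ)/def2-SVP in the gas phase. Next in the series stands a 14.7 kcal/mol reaction energy in electronic energy between the separate, relaxed molecules of the two sides at B3LYP/def2-SVP//B3LYP-D3(BJ)/def2-SVP in the gas phase. The second functional brings a 29.7 kcal/mol reaction energy in electronic energy between the separate, relaxed molecules of the two sides at PBE0-D3(BJ)/def2-SVP//B3LYP-D3(BJ)/def2-SVP in the gas phase. Its companion on the other basis set brings a 26.6 kcal/mol reaction energy in electronic energy between the separate, relaxed molecules of the two sides at PBE0-D3(BJ)/def2-TZVP//B3LYP-D3(BJ)/def2-SVP in the gas phase. The series closes with a 20.2 kcal/mol reaction energy in electronic energy between the separate, relaxed molecules of the two sides at ωB97M-V/def2-TZVP//B3LYP-D3(BJ)/def2-SVP in the gas phase.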